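In `CC(C)(C)/[CH:1]=[O+:5]/[BH3-:6]>>CC(C)(C)[CH2:1][O:5][BH2:6]`, the bond to make is H6-C1 and the bond to break is B6-H6. As drawn, from left to right, this step is a hydride shift from boron to carbon in the Lewis adduct of a borane and a carbonyl compound. The left side is an aldehyde with borane attached at its oxygen: C1 carries one hydrogen and a tert-butyl group and is double-bonded to O5, and O5 is bonded to B6. As drawn, O5 has a formal positive charge and B6 a formal negative charge. B6 holds three hydrogens, and H6 is one of them. The right side is a neutral molecule with no formal charges. C1-O5 drops to a single bond. C1 carries two hydrogens, the former H6 and the one it had from the start, along with the tert-butyl group. O5 is bonded to both C1 and B6, and B6 carries two hydrogens. Every barrier is taken from the reactant at its lowest located minimum; every structure stays as optimised in the gas phase; a solvent model changes the energy alone; every barrier here is an electronic energy at B3LYP-D3(BJ)/def2-SVP. In a conductor-like polarizable continuum model of acetonitrile this step's barrier is 18.5 kcal/mol; in the SMD (solvation model based on density) continuum model of acetonitrile it is 19.0 kcal/mol; the shift with the change of model is +0.5 kcal/mol. Across the 257 steps counted in this class, the median shift of the barrier is +0.6 kcal/mol; eight of ten lie between +0.3 kcal/mol and +0.8 kcal/mol; this step belongs to those counted and lies within that span. Should a further step of the class come up, to get the barrier in the SMD model of acetonitrile, add 0.6 kcal/mol to the one in the conductor-like model of acetonitrile, the margin being 0.3 kcal/mol, the span's greatest distance from the median; what the margin covers is the shift's spread among the counted steps, not a model's error. Taking this step as the case, 18.5 kcal/mol plus 0.6 kcal/mol is 19.1 kcal/mol; in the SMD model of acetonitrile the calculation finds 19.0 kcal/mol, a distance of 0.1 kcal/mol, inside the margin; the barrier in the conductor-like model of acetonitrile, left as it is, lies 0.5 kcal/mol from the value computed in the SMD model of acetonitrile.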